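In `C[C@@H:2]1[CH:7]=[C:9](Br)[CH2:4][S:1]1(=O)=O>>C/[CH:2]=[CH:7]/[C:9](Br)=[CH2:4].O=[S:1]=O`, the sulfur S1 carries two oxygens and sits in a five-membered ring between C2 and C4. C2 bears a methyl group, and its neighbour C7 is joined by the drawn double bond to C9, which bears the bromine. C4 is a methylene carbon bonded to C9 and S1. Reading across the arrow, C2-S1 breaks and C4-S1 breaks, which releases the sulfur with its two oxygens as a separate molecule. In the carbon chain that remains, C2-C7 rises to a double bond, C9-C4 rises to a double bond, and C7-C9 drops to a single bond. The step drawn here, read from left to right, is a cheletropic loss of sulfur dioxide from a 3-sulfolene to a diene.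

The saddle point of this step and the minima on both sides were optimised at B3LYP-D3(BJ)/def2-SVP, and each other level discussed here is a single point on those geometries. How high is the barrier at each of these levels? Where do the two sides of the step stand relative to each other? How far does each single point lie from the geometry's own level?

What follows is electronic energy at B3LYP-D3(BJ)/def2-SVP in the gas phase wherever nothing else is named, with each barrier counted from the reactant at its lowest located minimum. For this saddle point, the optimisation level itself yields a barrier in electronic energy above the reactant at its lowest located minimum at B3LYP-D3(BJ)/def2-SVP in the gas phase that comes to 19.4 kcal/mol. The first single point returns a barrier in electronic energy above the reactant at its lowest located minimum at B3LYP/def2-SVP//B3LYP-D3(BJ)/def2-SVP in the gas phase that comes to 18.7 kcal/mol. A second single point on the same structures returns a barrier in electronic energy above the reactant at its lowest located minimum at M06-2X/6-31G(d)//B3LYP-D3(BJ)/def2-SVP in the gas phase that comes to 29.6 kcal/mol. The third gives a barrier in electronic energy above the reactant at its lowest located minimum at ωB97M-V/def2-TZVP//B3LYP-D3(BJ)/def2-SVP in the gas phase that comes to 32.6 kcal/mol.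

Now the two sides of the step. The optimisation level assigns a reaction energy of 6.3 kcal/mol in electronic energy between the separate, relaxed molecules of the two sides at B3LYP-D3(BJ)/def2-SVP in the gas phase. Next comes a reaction energy of -1.5 kcal/mol in electronic energy between the separate, relaxed molecules of the two sides at B3LYP/def2-SVP//B3LYP-D3(BJ)/def2-SVP in the gas phase. Then comes a reaction energy of 13.7 kcal/mol in electronic energy between the separate, relaxed molecules of the two sides at M06-2X/6-31G(d)//B3LYP-D3(BJ)/def2-SVP in the gas phase. The remaining single point delivers a reaction energy of 15.2 kcal/mol in electronic energy between the separate, relaxed molecules of the two sides at ωB97M-V/def2-TZVP//B3LYP-D3(BJ)/def2-SVP in the gas phase.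

The barriers can now be set against the geometry's own level, one single point at a time. Going from B3LYP-D3(BJ)/def2-SVP to B3LYP/def2-SVP//B3LYP-D3(BJ)/def2-SVP, in electronic energy in the gas phase, moves the barrier, counted from the reactant at its lowest located minimum, by 0.7 kcal/mol, which counts as about the same. Turning to the second single point, going from B3LYP-D3(BJ)/def2-SVP to M06-2X/6-31G(d)//B3LYP-D3(BJ)/def2-SVP, in electronic energy in the gas phase, raises the barrier, counted from the reactant at its lowest located minimum, by 10.1 kcal/mol. Finally, going from B3LYP-D3(BJ)/def2-SVP to ωB97M-V/def2-TZVP//B3LYP-D3(BJ)/def2-SVP, in electronic energy in the gas phase, raises the barrier, counted from the reactant at its lowest located minimum, by 13.2 kcal/mol.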